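What does one methyl group on the carbonyl carbon do to a four-membered ring closure? Let us work through it, and you can follow the atoms with me.

Start with the methyl member, `C[C:3](=[O:4])[C:9](N)=[C:2](C)C`. Oxygen O4 is double-bonded to C3, C3 is joined to C9, and C9 is double-bonded to C2, which carries two methyl groups. C9 also carries the amino group. What has to happen to reach `C[C:3]1=[C:9](N)[C:2](C)(C)[O:4]1`? C2-O4 forms, and that closes a ring of four atoms: C2, C9, C3 and O4. In the drawn structures C9-C2 drops to a single bond, C9-C3 rises to a double bond, and C3-O4 drops to a single bond.

Now the hydrogen member, `C[C:2](C)=[C:9](N)[CH:3]=[O:4]`, which goes to `C[C:2]1(C)[O:4][CH:3]=[C:9]1N`. Everything is as before, except that C3 bears a hydrogen where the other compound has its methyl group. Where does the change sit? On C3 itself, a ring atom whose two neighbouring bonds are reordered, and one atom away from the oxygen that makes the new bond. It is not on either end of C2-O4.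

That leaves you with three questions. How high is the barrier in each case? How long is the new bond at each transition state? Where does each step end in energy?

Before any energy, the convention: the level is ωB97M-V/def2-TZVP//B3LYP-D3(BJ)/def2-SVP in the gas phase and the energies are given in electronic energy, unless something else is named; a barrier is counted from the minimum at the reactant end of the path. For the barrier, the calculation gives that from the hydrogen member to the methyl member the barrier in electronic energy above the minimum at the reactant end of the path at ωB97M-V/def2-TZVP//B3LYP-D3(BJ)/def2-SVP in the gas phase goes down by 1.6 kcal/mol, from 49.7 kcal/mol to 48.1 kcal/mol.

Next, look at the transition states themselves. C2-O4 is the one bond that is made from nothing, and its length is the thing to ask about. According to the calculation, C2-O4 at the transition state of the hydrogen member, 2.05 Å, and that bond at the transition state of the methyl member, 2.05 Å, are about the same. And where along the path does each saddle point lie? The calculation finds that the transition state is central in both members.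

What about the end of the step, the closed ring against the open chain? By the calculation, the reaction energy in electronic energy between the minima at the two ends of the path at ωB97M-V/def2-TZVP//B3LYP-D3(BJ)/def2-SVP in the gas phase for the hydrogen member, 21.3 kcal/mol, and that for the methyl member, 20.5 kcal/mol, are about the same.

One more look, this time with the energies taken at the level of the geometries. For the one compound the calculation gives a barrier of 51.6 kcal/mol in electronic energy above the minimum at the reactant end of the path at B3LYP-D3(BJ)/def2-SVP in the gas phase for the hydrogen member. For the other it gives a barrier of 49.2 kcal/mol in electronic energy above the minimum at the reactant end of the path at B3LYP-D3(BJ)/def2-SVP in the gas phase for the methyl member.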